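In the azide `COC(=O)[N:1]=[N+:8]=[N-:9]`, N1 bears a methoxycarbonyl group and stands at one end of the chain N1, N8, N9, with N9 at the other end. In the alkene `[CH2:7]=[C:2](C)C1CCC1`, C2 bears a methyl group and a cyclobutyl ring of four carbons, whereas C7 is a methylene end carrying two hydrogens. The two molecules combine as `COC(=O)[N:1]=[N+:8]=[N-:9].C[C:2](C1CCC1)=[CH2:7]>>COC(=O)[N:1]1[N:8]=[N:9][CH2:7][C@@:2]1(C)C1CCC1`. The step drawn here, read from left to right, is a 1,3-dipolar cycloaddition of an azide to an alkene. Reading the product, two bonds form, N1-C2 and N9-C7, and the atoms N1, N8, N9, C7 and C2 close a five-membered ring. In that ring C2 holds the methyl group and the cyclobutyl ring, and N1 keeps the methoxycarbonyl group. C2-C7 drops to a single bond, and N1-N8 drops to a single bond as well.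

The saddle point and the minima on both sides were optimised at B3LYP-D3(BJ)/def2-SVP, and every other level discussed here is a single point on those geometries. How high is the barrier to this ring closure at each level, and what does the reaction energy come to? How far does each number lie from the value at the geometry's own level? Unless the sentence names something else, read every energy as electronic energy at B3LYP-D3(BJ)/def2-SVP in the gas phase and every barrier as measured from the separated molecules.

The calculation gives a barrier of 11.1 kcal/mol at B3LYP-D3(BJ)/def2-SVP in the gas phase, in electronic energy, above the separated molecules. For the whole step it finds a reaction energy of -31.0 kcal/mol at B3LYP-D3(BJ)/def2-SVP in the gas phase, in electronic energy, between the separate, relaxed molecules of the two sides.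

Consider now a second functional on the same basis set. The single points on these geometries yield a barrier of 11.9 kcal/mol at PBE0-D3(BJ)/def2-SVP//B3LYP-D3(BJ)/def2-SVP in the gas phase, in electronic energy, above the separated molecules. Across the whole step they yield a reaction energy of -38.4 kcal/mol at PBE0-D3(BJ)/def2-SVP//B3LYP-D3(BJ)/def2-SVP in the gas phase, in electronic energy, between the separate, relaxed molecules of the two sides. With B3LYP-D3(BJ)/def2-SVP as the reference, PBE0-D3(BJ)/def2-SVP//B3LYP-D3(BJ)/def2-SVP moves the barrier, counted from the separated molecules, by no more than 0.8 kcal/mol, in electronic energy in the gas phase: the two values count as about the same.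

Keeping that functional and exchanging the basis set, the computed values are a barrier of 15.7 kcal/mol at PBE0-D3(BJ)/def2-TZVP//B3LYP-D3(BJ)/def2-SVP in the gas phase, in electronic energy, above the separated molecules and a reaction energy of -32.1 kcal/mol at PBE0-D3(BJ)/def2-TZVP//B3LYP-D3(BJ)/def2-SVP in the gas phase, in electronic energy, between the separate, relaxed molecules of the two sides. With B3LYP-D3(BJ)/def2-SVP as the reference, PBE0-D3(BJ)/def2-TZVP//B3LYP-D3(BJ)/def2-SVP gives a barrier, counted from the separated molecules, that is 4.6 kcal/mol higher, in electronic energy in the gas phase.

A third functional, with a basis set of its own, remains to be examined. Its single points provide a barrier of 17.3 kcal/mol at ωB97X-D/6-311+G(d,p)//B3LYP-D3(BJ)/def2-SVP in the gas phase, in electronic energy, above the separated molecules. For the whole step they provide a reaction energy of -34.0 kcal/mol at ωB97X-D/6-311+G(d,p)//B3LYP-D3(BJ)/def2-SVP in the gas phase, in electronic energy, between the separate, relaxed molecules of the two sides. With B3LYP-D3(BJ)/def2-SVP as the reference, ωB97X-D/6-311+G(d,p)//B3LYP-D3(BJ)/def2-SVP gives a barrier, counted from the separated molecules, that is 6.2 kcal/mol higher, in electronic energy in the gas phase.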